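`C[N+:4](C)([O-:1])[CH2:7][C:5]#[C:8]C1CCCC1`

A: In both reactions the core is the same: N4 carries two methyl groups and the oxygen O1, with a formal positive charge on N4 and a negative one on O1, and the methylene C7 links N4 to the triple bond between C5 and C8.

B: Draw me the two reactions.

A: The cyclopentyl member is `C[N+:4](C)([O-:1])[CH2:7][C:5]#[C:8]C1CCCC1>>C[N:4](C)[O:1][C:8](C1CCCC1)=[C:5]=[CH2:7]`. The 2-furyl member is `C[N+:4](C)([O-:1])[CH2:7][C:5]#[C:8]c1ccco1>>C[N:4](C)[O:1][C:8](c1ccco1)=[C:5]=[CH2:7]`.

B: Which bonds do the drawings change?

A: C8-O1 forms and C7-N4 breaks, in the same step. O1 stays on N4 and ends up bridging N4 and C8. C5-C7 rises to a double bond, and C8-C5 goes from triple to double as drawn.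

B: And the one difference between the reactions?

A: The group on C8, an atom that gains a bond. The cyclopentyl group is a saturated ring of five carbons. The 2-furyl group is a ring of five atoms with one oxygen, attached through the carbon beside that oxygen.

B: Then two things are open. How high is each barrier? And does the group show up at C8-O1, on its own atom, or at C7-N4, two bonds away through C5?

A: Energies need a convention: unless something else is named, an energy here is an electronic energy at ωB97M-V/def2-TZVP on geometries from B3LYP-D3(BJ)/def2-SVP in the gas phase and a barrier is counted from the reactant at its lowest located minimum. On that footing, from the cyclopentyl member to the 2-furyl member the barrier in electronic energy above the reactant at its lowest located minimum at ωB97M-V/def2-TZVP//B3LYP-D3(BJ)/def2-SVP in the gas phase goes up by 2.0 kcal/mol, from 22.5 kcal/mol to 24.5 kcal/mol.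

B: Now the transition states. Begin at the atom that carries the group. What happens at C8-O1?

A: For the analysis, bond orders are Wiberg bond orders in the IAO basis and charges are IAO charges, at B3LYP-D3(BJ)/def2-SVP. In the calculation, the two members are about the same in the C8-O1 distance and the charge on N4, all at the transition state.

B: And C7-N4, the bond at the other end?

A: Here the optimised structures part: C7-N4 at the transition state of the cyclopentyl member, 2.00 Å, is shorter than that bond at the transition state of the 2-furyl member, 2.08 Å.

B: Which bond has come further in each member?

A: At the transition state of the cyclopentyl member, C7-N4 is further along than C8-O1, and at the transition state of the 2-furyl member, C8-O1 is less advanced than C7-N4. On the position along the path, the transition state is early in both members.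

B: What charge does O1 carry on its way to C8?

A: The charge on O1 at the transition state of the cyclopentyl member, -0.51 e, is more negative than that at the transition state of the 2-furyl member, -0.47 e.

B: Where does the step end?

A: The reaction energy in electronic energy between the reactant and the product, each at its lowest located minimum at ωB97M-V/def2-TZVP//B3LYP-D3(BJ)/def2-SVP in the gas phase for the cyclopentyl member, -13.4 kcal/mol, and that for the 2-furyl member, -12.8 kcal/mol, are about the same.

B: Does the C7-N4 distance go along with the barrier in this pair?

A: In this pair the lower barrier in electronic energy above the reactant at its lowest located minimum at ωB97M-V/def2-TZVP//B3LYP-D3(BJ)/def2-SVP in the gas phase goes with the shorter C7-N4 distance at the transition state.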